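What happens to this amine oxide when it comes apart, and how high is the barrier for that step?

Start with the groups on and next to the reacting atoms, as drawn in `CC(=O)[C@:5](C)([CH3:6])[N+:1](C)(C)[O-:9]>>CC(=O)[C:5](C)=[CH2:6].C[N:1](C)[OH:9]`. As drawn, from left to right, this step is a Cope elimination.

The reactant is one neutral molecule that carries two formal charges: N1 is a positively charged nitrogen, and O9, bonded to it, is a negatively charged oxygen. Besides O9, N1 bears two methyl groups and C5. C5 has no hydrogen of its own: its four neighbours are N1, an acetyl group, a methyl group and C6. C6 is the carbon of a second methyl group on C5, and H6 is one of its three hydrogens. The carbonyl carbon of the acetyl group is bonded directly to C5, but neither that carbon nor its oxygen is among the atoms whose bonds change.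

Now trace the chain O9, N1, C5, C6, H6, in which each atom is bonded to the next. The two ends of this chain are the atoms that become joined: H6-O9 forms. H6-C6 breaks, and C5-N1 breaks as well, so two bonds break and one new bond forms in the same step. C6-C5 rises to a double bond. This gives `[CH2:6]=[C:5](C)C(C)=O`, in which C6 is now a methylene end and the acetyl group sits on the new double bond. The other product is `C[N:1](C)[OH:9]`, in which O9 bears the former H6 and the formal charges on N1 and O9 are gone.

Gas phase, electronic energies, barriers from the reactant at its lowest located minimum; the geometries come from B3LYP-D3(BJ)/def2-SVP.

At M06-2X/def2-TZVP this step's barrier is 24.1 kcal/mol, at ωB97M-V/def2-TZVP 23.7 kcal/mol: a move by -0.4 kcal/mol.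

Among the 58 steps of its class computed alike the median move is -0.7 kcal/mol; between -1.0 kcal/mol and 0.0 kcal/mol lie eight of ten: this step lies inside that span.

For a next step of this class computed alike: add the class's median to the barrier at M06-2X/def2-TZVP and allow for 0.7 kcal/mol: so near the sum came to the barrier at ωB97M-V/def2-TZVP in eight of ten or more of these steps.

On this step itself 24.1 kcal/mol with the median added gives 23.4 kcal/mol, 0.3 kcal/mol from the 23.7 kcal/mol at ωB97M-V/def2-TZVP: within that allowance.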